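The reactant `CN(C)[C:1]([O:7][C@H:6](CC#N)[CH:3]=[CH2:4])=[CH2:8]` carries a dimethylamino group on C1, next to the methylene end C8. The same C1 is joined through O7 to C6, and C6 bears a cyanomethyl group and the vinyl unit made of C3 and C4. Six atoms thus lie in a chain from C8 to C4.

Which bonds must change to reach `CN(C)[C:1](=[O:7])[CH2:8][CH2:4]/[CH:3]=[CH:6]/CC#N`? C8-C4 forms and O7-C6 breaks. C1-O7 rises to a double bond, as does C6-C3. C8-C1 drops to a single bond, and C3-C4 does likewise. At the saddle point the reacting atoms form a ring of six atoms with a chair shape.

How high would the climb be, judged from the structures alone? The forecaster reasoned that the dimethylamino group pushes electron density toward C8 and supports positive character growing on C1. It therefore expected a barrier below that of a plain allyl vinyl ether. The cyanomethyl group on C6 was expected to add only a small amount to the barrier. For the reaction energy, the forecaster argued that the making of an amide carbonyl would be a strong driving force.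

An energy needs its convention: what follows is electronic energy at ωB97M-V/def2-TZVP on geometries from B3LYP-D3(BJ)/def2-SVP in the gas phase wherever nothing else is named, with each barrier counted from the reactant at its lowest located minimum. For this rearrangement the calculation finds a 23.4 kcal/mol barrier in electronic energy above the reactant at its lowest located minimum at ωB97M-V/def2-TZVP//B3LYP-D3(BJ)/def2-SVP in the gas phase. On the height of the climb, the blind forecast of 23.0 kcal/mol for the barrier in electronic energy above the reactant at its lowest located minimum at ωB97M-V/def2-TZVP//B3LYP-D3(BJ)/def2-SVP in the gas phase lies 0.4 kcal/mol under the calculated value and counts as a hit.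

From where else can the count start? Followed back along the path, the same saddle point stands for a 23.8 kcal/mol barrier in electronic energy above the minimum at the reactant end of the path at ωB97M-V/def2-TZVP//B3LYP-D3(BJ)/def2-SVP in the gas phase.

What do other levels make of the same geometries? Side by side, with the saddle point and the minima on both sides kept as optimised at B3LYP-D3(BJ)/def2-SVP, the barrier in electronic energy above the reactant at its lowest located minimum in the gas phase comes to 18.3 kcal/mol at B3LYP-D3(BJ)/def2-SVP, 23.9 kcal/mol at M06-2X/def2-TZVP, 22.5 kcal/mol at ωB97X-D/6-311+G(d,p), 23.9 kcal/mol at ωB97X-D/def2-SVP and 23.4 kcal/mol at ωB97M-V/def2-TZVP. Against the geometry's own level, going from B3LYP-D3(BJ)/def2-SVP to M06-2X/def2-TZVP//B3LYP-D3(BJ)/def2-SVP, in electronic energy in the gas phase, raises the barrier, counted from the reactant at its lowest located minimum, by 5.6 kcal/mol. Likewise, going from B3LYP-D3(BJ)/def2-SVP to ωB97X-D/6-311+G(d,p)//B3LYP-D3(BJ)/def2-SVP, in electronic energy in the gas phase, raises the barrier, counted from the reactant at its lowest located minimum, by 4.2 kcal/mol.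

What remains is the energy between the two sides, computed as a -34.1 kcal/mol reaction energy in electronic energy between the separate, relaxed molecules of the two sides at ωB97M-V/def2-TZVP//B3LYP-D3(BJ)/def2-SVP in the gas phase. The blind forecast of -25.0 kcal/mol for the reaction energy in electronic energy between the separate, relaxed molecules of the two sides at ωB97M-V/def2-TZVP//B3LYP-D3(BJ)/def2-SVP in the gas phase lies 9.1 kcal/mol over the calculated value.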